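`C1CC1[C:1]([CH:4]=[CH2:6])=[CH2:7].O=C[C:2](Br)=[CH2:9]`

Two new carbon-carbon bonds have to be made: C6-C2 forms and C7-C9 forms. The remaining changes can be read off the drawn structures of `C1CC1[C:1]([CH:4]=[CH2:6])=[CH2:7].O=C[C:2](Br)=[CH2:9]>>O=C[C@@:2]1(Br)[CH2:6][CH:4]=[C:1](C2CC2)[CH2:7][CH2:9]1`. In the diene `C1CC1[C:1]([CH:4]=[CH2:6])=[CH2:7]`, C6-C4 drops to a single bond and C1-C7 drops to a single bond, while C4-C1 rises to a double bond. In the second reactant `O=C[C:2](Br)=[CH2:9]`, C2-C9 drops to a single bond. C1 bears a cyclopropyl group; C2 bears a bromine atom and an aldehyde group. C6 and C7 are the two methylene ends of the diene, and C9 is the methylene end of the bromo-substituted alkene. In the product `O=C[C@@:2]1(Br)[CH2:6][CH:4]=[C:1](C2CC2)[CH2:7][CH2:9]1` the new ring has six members, C2 has become a stereocentre with four different neighbours, and the cyclopropyl ring is carried along unchanged.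

At the saddle point the reacting atoms form a ring of six atoms, the diene is s-cis, and the approach is endo. That saddle point and the minima on both sides of it were optimised at B3LYP-D3(BJ)/def2-SVP; each further level enters as a single point on those geometries. Two questions are open. How high is the barrier at the level of the optimisation? What does each of the other levels give for the same saddle point?

On the convention for the energies, what follows is electronic energy at B3LYP-D3(BJ)/def2-SVP in the gas phase wherever nothing else is named, with each barrier counted from the separated molecules. The optimisation's own level yields a 3.3 kcal/mol barrier in electronic energy above the separated molecules at B3LYP-D3(BJ)/def2-SVP in the gas phase. With the triple-zeta basis set and the functional kept, the result is a 7.7 kcal/mol barrier in electronic energy above the separated molecules at B3LYP-D3(BJ)/def2-TZVP//B3LYP-D3(BJ)/def2-SVP in the gas phase. The next level in the series returns a 7.4 kcal/mol barrier in electronic energy above the separated molecules at M06-2X/6-31G(d)//B3LYP-D3(BJ)/def2-SVP in the gas phase. Two range-separated levels close the series: one has a 12.2 kcal/mol barrier in electronic energy above the separated molecules at ωB97M-V/def2-TZVP//B3LYP-D3(BJ)/def2-SVP in the gas phase, and the other has an 11.8 kcal/mol barrier in electronic energy above the separated molecules at ωB97X-D/def2-TZVP//B3LYP-D3(BJ)/def2-SVP in the gas phase.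

The energy of the whole step is the next quantity. For the optimisation's own level the calculation finds a -50.1 kcal/mol reaction energy in electronic energy between the separate, relaxed molecules of the two sides at B3LYP-D3(BJ)/def2-SVP in the gas phase. The single points, in the same order, start with a -42.3 kcal/mol reaction energy in electronic energy between the separate, relaxed molecules of the two sides at B3LYP-D3(BJ)/def2-TZVP//B3LYP-D3(BJ)/def2-SVP in the gas phase and continue with a -54.5 kcal/mol reaction energy in electronic energy between the separate, relaxed molecules of the two sides at M06-2X/6-31G(d)//B3LYP-D3(BJ)/def2-SVP in the gas phase. They end with a -50.2 kcal/mol reaction energy in electronic energy between the separate, relaxed molecules of the two sides at ωB97M-V/def2-TZVP//B3LYP-D3(BJ)/def2-SVP in the gas phase and a -49.0 kcal/mol reaction energy in electronic energy between the separate, relaxed molecules of the two sides at ωB97X-D/def2-TZVP//B3LYP-D3(BJ)/def2-SVP in the gas phase.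

How far does each barrier stand from that of the optimisation's level? Set against B3LYP-D3(BJ)/def2-SVP, B3LYP-D3(BJ)/def2-TZVP//B3LYP-D3(BJ)/def2-SVP raises the barrier, counted from the separated molecules, by 4.4 kcal/mol, both in electronic energy in the gas phase. Set against B3LYP-D3(BJ)/def2-SVP, M06-2X/6-31G(d)//B3LYP-D3(BJ)/def2-SVP raises the barrier, counted from the separated molecules, by 4.2 kcal/mol, both in electronic energy in the gas phase. Set against B3LYP-D3(BJ)/def2-SVP, ωB97M-V/def2-TZVP//B3LYP-D3(BJ)/def2-SVP raises the barrier, counted from the separated molecules, by 9.0 kcal/mol, both in electronic energy in the gas phase. Set against B3LYP-D3(BJ)/def2-SVP, ωB97X-D/def2-TZVP//B3LYP-D3(BJ)/def2-SVP raises the barrier, counted from the separated molecules, by 8.6 kcal/mol, both in electronic energy in the gas phase.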